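`C[CH:11]=O.C=N[CH:10]=[CH2:1]>>C=N[CH:10]([C:11](C)=O)[CH3:1]` is the first reaction. C11 is the carbonyl carbon of an aldehyde group: it bears a doubly bonded oxygen, a methyl group and H11, and H11 is the aldehyde hydrogen. C10 and C1 are the two carbons of a vinyl group on nitrogen. C10 is the inner carbon, joined to that nitrogen and bearing one hydrogen. C1 is the outer carbon, a methylene end with two hydrogens. The nitrogen is also doubly bonded to another methylene carbon, which carries no label. The chain therefore runs from that methylene carbon through nitrogen to C10 and C1, with a double bond at each end.

`[H]/N=[C:6](/C=C)[OH:3].[CH:4]#[CH:12]>>[H]/N=[C:6](C=C)\[CH:4]=[CH:12]/[OH:3]` is the second reaction. C6 is a carbon with three substituents: a doubly bonded nitrogen that bears a hydrogen, a vinyl group, and the hydroxyl oxygen O3. O3 is bonded to C6 and to its own hydrogen. C4 and C12 are the two carbons of acetylene, joined by a triple bond, and each bears one hydrogen.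

In the first reaction, the changes begin at the aldehyde group. C11-H11 breaks and H11-C1 forms: the hydrogen passes from the carbonyl carbon to the methylene end, and C1 becomes a methyl group. C11-C10 forms, a new carbon-carbon bond. C10-C1 drops to a single bond. C10 is now a saturated carbon joined to nitrogen, to its hydrogen, to the new methyl group and to an acetyl group. The aldehyde has become a ketone, with C11 between a methyl group and C10. The double bond from nitrogen to the unlabelled methylene carbon is drawn alike on both sides of the arrow. C11 and H11 were neighbours on the left; on the right, C10 and C1 stand between them.

In the second reaction, the changes begin at the hydroxyl group. C6-O3 breaks and C12-O3 forms: the oxygen passes from C6 to a carbon of the acetylene and keeps its hydrogen. C6-C4 forms, a new carbon-carbon bond. C12-C4 is a triple bond on the left and a double bond on the right. C6 still bears the doubly bonded nitrogen and the vinyl group, and its third substituent is now C4. C12 bears the hydroxyl group, which makes an enol unit. C6 and O3 were neighbours on the left; on the right, C4 and C12 stand between them.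

The two drawings share one scheme. In each, one bond breaks, two new bonds form, and a carbon-carbon multiple bond gives up one order. The bond that breaks is added across that multiple bond, with one of its atoms going to each end.

The differences lie in the atoms that do this. The bond that breaks is a carbon-hydrogen bond in the first reaction and a carbon-oxygen bond in the second. The multiple bond is the double bond of a vinyl group in the first reaction and the triple bond of acetylene in the second. The first reaction's vinyl group is the site of the change, whereas the second reaction's vinyl group takes no part in it. In the first reaction the oxygen stands on the aldehyde and the nitrogen on the vinyl chain. In the second reaction both stand on the same carbon, and the acetylene bears neither.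

Where the bonds to hydrogen sit in the drawings is the point of the pairing: in the first reaction a hydrogen is among the atoms whose bonds form or break, in the second reaction none is; both start from two molecules and end as one; the two are paired because their electronic barriers lie within 5.0 kcal/mol, their heavy atoms within three, they share no molecule and are not of one class.

In the first reaction's transition state the four reacting atoms are three carbons and a hydrogen, and in the second reaction's they are three carbons and an oxygen, each set closing a ring of four atoms.

Each barrier is counted from the separated molecules; all stand at ωB97M-V/def2-TZVP on geometries from B3LYP-D3(BJ)/def2-SVP in the gas phase.

A frequency calculation at B3LYP-D3(BJ)/def2-SVP gives the zero-point and thermal terms; the temperature is 298.15 K.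

The barrier of the first reaction, kind by kind, in kcal/mol: 60.3 (electronic energy), 60.2 (with zero-point energy), 59.2 (enthalpy), 72.4 (free energy, harmonic, 1 atm), 70.6 (free energy, low modes after Grimme, 1 M).

From electronic energy to free energy, the second reaction's barrier in kcal/mol reads 63.5 (electronic energy), 63.3 (zero-point energy added), 62.6 (enthalpy), 73.0 (free energy, harmonic, 1 atm), 71.2 (free energy, low modes after Grimme, 1 M).

From 1 atm to 1 M both free-energy barriers fall by 1.9 kcal/mol at 298.15 K (RT ln 24.46): in each reaction two molecules become one saddle point.

Apart from the standard state, the last step moves the first reaction's barrier by +0.1 and the second's by +0.1 kcal/mol: the low modes' treatment after Grimme.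

In electronic energy the second reaction's barrier is the higher by 3.2 kcal/mol; in free energy (low modes after Grimme, 1 M) the two lie within 1.0 kcal/mol of each other: the gap has closed to within that mark.

Zero-point energy gives +0.1, the step to enthalpy -0.3, the step to free energy +2.8 and the last step 0.0 kcal/mol to the first reaction's barrier less the second's: in sum +2.6 kcal/mol, from -3.2 kcal/mol in electronic energy to -0.6 kcal/mol in free energy (low modes after Grimme, 1 M); a plus raises the first reaction's barrier against the second's.

Of the four steps the step to free energy moves the gap most; among pairs of this kind (a hydrogen at the changing bonds in one reaction alone; both from two molecules to one) chosen as this one is, computed alike, in which one step leads at all, it is that step in 42 of every 100.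

Going from enthalpy to free energy (harmonic, 1 atm) moves the first reaction's barrier by +13.2 and the second reaction's by +10.4 kcal/mol: the first reaction's step is the higher by 2.8 kcal/mol.

The first reaction's step from enthalpy to free energy (harmonic, 1 atm), +13.2 kcal/mol, by its parts: +10.6 from translation, +5.2 from rotation, -2.6 kcal/mol from vibrations.

The second reaction: translation +10.4, rotation +2.6, vibrations -2.6 kcal/mol: together the step of +10.4 kcal/mol from enthalpy to free energy (harmonic, 1 atm).

The gap between the two steps comes from the motion of whole molecules (translation and rotation): 2.8 kcal/mol; in the vibrations the two steps differ by no more than 0.5 kcal/mol; the larger of the two differences comes from the motion of whole molecules in 82 of 100 pairs of this kind in which this step leads.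

This pair's two zero-point steps are about the same; in 67 of 100 pairs of this kind the zero-point step is the lower where a hydrogen is among the atoms whose bonds form or break; this share is counted over all pairs of the kind, and asks only which zero-point step is the lower.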